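`COC/[N:3]=[C:5](\C)[O:1][C:6](C)=O>>COC[N:3]([C:5](C)=[O:1])[C:6](C)=O`

`C[C:6](=O)[O:1]/[C:5](C)=[N:3]/c1cccc(F)c1>>C[C:6](=O)[N:3](c1cccc(F)c1)[C:5](C)=[O:1]`

The two reactions drawn here belong to one class: read from left to right, each is a Mumm rearrangement.

The same four-atom chain reacts in the methoxymethyl member and in the 3-fluorophenyl member: C6-O1-C5-N3 as read along the drawn reactant. In each reactant, C5 carries a methyl group, a single bond to O1 and a double bond to N3, and O1 bridges C5 and the acetyl group whose carbonyl carbon is C6. One bond forms and one breaks: N3-C6 forms and O1-C6 breaks. In the same step, C5-O1 rises to a double bond and C5-N3 drops to a single bond. The one group that differs is the substituent on N3. The methoxymethyl member has a methoxymethyl group, joined to N3 through its methylene carbon, and the 3-fluorophenyl member has a 3-fluorophenyl group, joined to N3 through a ring carbon, with the fluorine meta to that carbon. This group stands directly on N3, the atom that gains the new bond to C6. In each product, N3 carries two acetyl groups, with C5 and C6 as their carbonyl carbons, and keeps its methoxymethyl or 3-fluorophenyl group; O1 is now the carbonyl oxygen on C5.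

The energies in both media rest on the geometries optimised in the gas phase; the zero of both barriers is the reactant at its lowest located minimum; gaps of 1.0 kcal/mol or less are left uncalled; all barriers here are electronic energies from one level, B3LYP-D3(BJ)/def2-SVP. The methoxymethyl member comes to a barrier of 16.4 kcal/mol in the gas phase, the 3-fluorophenyl member to one of 17.8 kcal/mol; the gap is 1.4 kcal/mol, and the lower barrier is the methoxymethyl member's. In a conductor-like polarizable continuum model of toluene the calculation gives 16.3 kcal/mol for the methoxymethyl member and 17.4 kcal/mol for the 3-fluorophenyl member; the gap is 1.1 kcal/mol, and the lower barrier is the methoxymethyl member's. With the change of medium the methoxymethyl member's barrier moves by -0.1 kcal/mol and the 3-fluorophenyl member's by -0.4 kcal/mol; with its sign, as the 3-fluorophenyl member's barrier less the methoxymethyl member's, the gap reads +1.4 kcal/mol and then +1.1 kcal/mol: a move of 0.3 kcal/mol. Taking the counted pairs of the class together, 136 pairs of 109 reactions, a barrier's move has a median size of 0.3 kcal/mol, a gap's move one of 0.3 kcal/mol, and eight of ten gaps move by no more than 0.5 kcal/mol; of the 70 pairs whose gap is called in the gas phase, the order in the conductor-like model of toluene is the same in 61, the reverse in none and too close to call in 9; the count takes in this pair too. With a further pair of the class in view, the gap in the gas phase stands for the gap in the conductor-like model of toluene, give or take 0.5 kcal/mol in eight cases of ten; a single barrier moves no further here than a gap: 0.3 kcal/mol in the median against 0.3 kcal/mol; none of these numbers says how accurate the continuum model is. For this pair the gap's move is 0.3 kcal/mol: within the 0.5 kcal/mol that covers eight cases of ten; the order of the two holds, with the methoxymethyl member the lower in the gas phase as in the conductor-like model of toluene.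

How often such an estimate holds was counted on some computed cases of the class; for further cases it may hold less often.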